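`O=[c:1]1[o:3][c:6](-c2ccccc2)[n:2][n:4]1C(F)F`

A phenyl group sits on C6 and a difluoromethyl group sits on N4. C1 carries the carbonyl oxygen and is joined to both O3 and N4, while N2 links C6 to N4. The whole change reads `O=[c:1]1[o:3][c:6](-c2ccccc2)[n:2][n:4]1C(F)F>>O=[C:1]=[O:3].FC(F)[N-:4][N+:2]#[C:6]c1ccccc1`.

The step drawn here, read from left to right, is a loss of carbon dioxide from a 1,3,4-oxadiazol-2(3H)-one to a nitrile imine.

Two ring bonds break, C6-O3 and N4-C1. C1 and O3 leave with the carbonyl oxygen as carbon dioxide, and C6, N2 and N4 stay with the phenyl and difluoromethyl groups. The product drawing has C6-N2 as a triple bond and C1-O3 as a double bond.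

Before any numbers, a chemist wants a feel for the price of this fragmentation. The forecaster reasoned that the cost would lie in destroying a conjugated ring and creating a high-energy dipole. It reasoned that the phenyl group would help by conjugating with the carbon end of the dipole. It also reasoned that the difluoromethyl group would stabilize the negative charge on N4. Both groups were expected to lower the barrier somewhat. The forecaster judged that the balance between a very stable carbon dioxide and a reactive nitrile imine from a stable ring would be uphill in electronic energy.

For the numbers, the level is ωB97M-V/def2-TZVP//B3LYP-D3(BJ)/def2-SVP in the gas phase and the energies are given in electronic energy, unless something else is named; a barrier is counted from the reactant at its lowest located minimum. The step needs a 54.6 kcal/mol barrier in electronic energy above the reactant at its lowest located minimum at ωB97M-V/def2-TZVP//B3LYP-D3(BJ)/def2-SVP in the gas phase. The blind forecast of 41.0 kcal/mol for the barrier in electronic energy above the reactant at its lowest located minimum at ωB97M-V/def2-TZVP//B3LYP-D3(BJ)/def2-SVP in the gas phase was 13.6 kcal/mol too low.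

That bare figure is only one way of quoting the same saddle point. The vibrations come in next, and the step then has a 51.6 kcal/mol barrier in electronic energy with zero-point energy above the reactant at its lowest located minimum at ωB97M-V/def2-TZVP//B3LYP-D3(BJ)/def2-SVP in the gas phase. Moving on to enthalpy, the step has a 52.2 kcal/mol barrier in enthalpy above the reactant at its lowest located minimum at ωB97M-V/def2-TZVP//B3LYP-D3(BJ)/def2-SVP in the gas phase. Free energy brings a 50.3 kcal/mol barrier in free energy (harmonic, 1 atm) above the reactant at its lowest located minimum at ωB97M-V/def2-TZVP//B3LYP-D3(BJ)/def2-SVP in the gas phase.

The treatment of low modes after Grimme places each vibration's entropy between that of a harmonic oscillator and that of a free rotor, closer to the rotor the softer the vibration, and it keeps zero-point energy and enthalpy harmonic. That treatment yields a 50.8 kcal/mol barrier in free energy (low modes after Grimme, 1 atm) above the reactant at its lowest located minimum at ωB97M-V/def2-TZVP//B3LYP-D3(BJ)/def2-SVP in the gas phase. The standard state is the remaining setting, and it gives a 50.3 kcal/mol barrier in free energy (harmonic, 1 M) above the reactant at its lowest located minimum at ωB97M-V/def2-TZVP//B3LYP-D3(BJ)/def2-SVP in the gas phase and a 50.8 kcal/mol barrier in free energy (low modes after Grimme, 1 M) above the reactant at its lowest located minimum at ωB97M-V/def2-TZVP//B3LYP-D3(BJ)/def2-SVP in the gas phase.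

Where does the step lead? The path ends with a reaction energy of 38.7 kcal/mol in electronic energy between the minima at the two ends of the path at ωB97M-V/def2-TZVP//B3LYP-D3(BJ)/def2-SVP in the gas phase. The geometry method yields a reaction energy of 34.2 kcal/mol in electronic energy between the minima at the two ends of the path at B3LYP-D3(BJ)/def2-SVP in the gas phase. The separated products have a reaction energy of 43.9 kcal/mol in electronic energy between the separate, relaxed molecules of the two sides at ωB97M-V/def2-TZVP//B3LYP-D3(BJ)/def2-SVP in the gas phase. The blind forecast of 23.0 kcal/mol for the reaction energy in electronic energy between the separate, relaxed molecules of the two sides at ωB97M-V/def2-TZVP//B3LYP-D3(BJ)/def2-SVP in the gas phase was 20.9 kcal/mol too low.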